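`COC(=O)[C:3]([CH2:9][CH2:5][C:4](F)=[CH2:2])=[CH2:7]`

C2-C7 has to be made and C5-C9 has to be broken in `COC(=O)[C:3]([CH2:9][CH2:5][C:4](F)=[CH2:2])=[CH2:7]>>COC(=O)[C:3](=[CH2:9])[CH2:7][CH2:2][C:4](F)=[CH2:5]`. Reading the two sides as drawn, C4-C5 rises to a double bond and C9-C3 rises to a double bond, while C2-C4 drops to a single bond and C3-C7 drops to a single bond. The fluorine stays on C4 and the ester group stays on C3. The step drawn here, read from left to right, is a Cope rearrangement. The molecules on the two sides of this step are the same, though atoms have changed places: the step is degenerate. At the saddle point the reacting atoms form a ring of six atoms, in a chair shape.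

What I want from a calculation here is a barrier, and one saddle point can be quoted as several different barriers. How high is the climb? How far does the number move with the kind of energy quoted? And where does the count start?

The opening figure needs a convention: energies are given in electronic energy at ωB97M-V/def2-TZVP//B3LYP-D3(BJ)/def2-SVP in the gas phase and a barrier is counted from the reactant at its lowest located minimum, unless something else is named. On that footing the climb to the saddle point comes out as a 32.6 kcal/mol barrier in electronic energy above the reactant at its lowest located minimum at ωB97M-V/def2-TZVP//B3LYP-D3(BJ)/def2-SVP in the gas phase.

Next I bring in the zero-point energy, and the calculation gives a 32.3 kcal/mol barrier in electronic energy with zero-point energy above the reactant at its lowest located minimum at ωB97M-V/def2-TZVP//B3LYP-D3(BJ)/def2-SVP in the gas phase. At B3LYP-D3(BJ)/def2-SVP in the gas phase, electronic energy with zero-point energy in place of electronic energy moves the barrier, counted from the reactant at its lowest located minimum, by 0.3 kcal/mol: the two values count as about the same. Enthalpy is the next kind along, and here the climb is a 31.6 kcal/mol barrier in enthalpy above the reactant at its lowest located minimum at ωB97M-V/def2-TZVP//B3LYP-D3(BJ)/def2-SVP in the gas phase. At B3LYP-D3(BJ)/def2-SVP in the gas phase, enthalpy in place of electronic energy moves the barrier, counted from the reactant at its lowest located minimum, by 1.0 kcal/mol: the two values count as about the same.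

The free energy of activation is the difference in free energy between the saddle point and the reactant, and it is the quantity that goes into a rate. In its harmonic form the climb is a 33.9 kcal/mol barrier in free energy (harmonic, 1 atm) above the reactant at its lowest located minimum at ωB97M-V/def2-TZVP//B3LYP-D3(BJ)/def2-SVP in the gas phase. At B3LYP-D3(BJ)/def2-SVP in the gas phase, free energy (harmonic, 1 atm) in place of electronic energy raises the barrier, counted from the reactant at its lowest located minimum, by 1.3 kcal/mol. With the low modes handled the other way, the climb is a 33.2 kcal/mol barrier in free energy (low modes after Grimme, 1 atm) above the reactant at its lowest located minimum at ωB97M-V/def2-TZVP//B3LYP-D3(BJ)/def2-SVP in the gas phase. At B3LYP-D3(BJ)/def2-SVP in the gas phase, free energy (low modes after Grimme, 1 atm) in place of electronic energy moves the barrier, counted from the reactant at its lowest located minimum, by 0.6 kcal/mol: the two values count as about the same.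

The standard state is the next thing to change. For the harmonic treatment, the other standard state gives a 33.9 kcal/mol barrier in free energy (harmonic, 1 M) above the reactant at its lowest located minimum at ωB97M-V/def2-TZVP//B3LYP-D3(BJ)/def2-SVP in the gas phase. For the low-mode treatment, the same change gives a 33.2 kcal/mol barrier in free energy (low modes after Grimme, 1 M) above the reactant at its lowest located minimum at ωB97M-V/def2-TZVP//B3LYP-D3(BJ)/def2-SVP in the gas phase.

Now the starting point of the count. So far each barrier has started from the zero named at the outset. The path also has a minimum of its own at the reactant end, and from there the calculation gives a 32.6 kcal/mol barrier in electronic energy above the minimum at the reactant end of the path at ωB97M-V/def2-TZVP//B3LYP-D3(BJ)/def2-SVP in the gas phase.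

Where does the step lead? The step has a reaction energy that comes to -0.8 kcal/mol in electronic energy between the minima at the two ends of the path at ωB97M-V/def2-TZVP//B3LYP-D3(BJ)/def2-SVP in the gas phase. The step shows a reaction energy that comes to -0.6 kcal/mol in electronic energy between the minima at the two ends of the path at B3LYP-D3(BJ)/def2-SVP in the gas phase.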